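What could the forecaster see, and what was hidden? It saw the reactant `[H]/[N:5]=[N:3]/C(=C)[CH:6](N)[OH:7]` and the product `C=C([NH:3][NH2:5])[C:6](N)=[O:7]`, the list of bonds that change, and the method that was to be used. No energy and no length of the calculation lay before it.

What do the drawn structures say? In the reactant, H7 sits on O7 and H6 sits on C6, and N3 and N5 share a double bond. In the product, the former H6 sits on N3 and the former H7 sits on N5. So N3-H6 forms and N5-H7 forms, while C6-H6 breaks and O7-H7 breaks. C6-O7 rises to a double bond, and N3-N5 drops to a single bond. Both hydrogens stay within the one molecule, and the product side is a single molecule.

How did the forecaster think about the height of the barrier? The forecaster mistook the carbon-hydrogen bond at C6 for a strong one to give up, though that bond is weak for its kind, being allylic and on a carbon that bears oxygen and nitrogen. It reasoned that handing H6 to the nearby nitrogen would demand a tight arrangement of atoms with distorted angles at the vinylic carbon. It thought that this distortion would govern the barrier, whereas the gain in energy from the new carbonyl group would count for less. The forecaster expected the transfer of H7 from oxygen to nitrogen to assist, so that the barrier should come out somewhat below that of an unassisted shift of a single hydrogen.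

What did it think of the two lengths? The forecaster pictured H7 as the more mobile hydrogen, expected to move through the roomier ring. It therefore expected N5-H7 to be already short at the saddle point. It expected C6-H6 to be stretched but not yet much beyond its midpoint.

Where did it put the transition state? The forecaster argued that the release of energy would pull the transition state toward the reactant side, while the distortion would push it toward the product side. From these two pulls it concluded that the transition state should be central.

What does the saddle point look like in the calculation? The reacting atoms form a ring of six atoms, and the calculation gives 1.73 Å for N3-H6 and 1.06 Å for N5-H7 and 1.33 Å for C6-H6 and 1.69 Å for O7-H7 at the transition state.

How far has each bond changed there? A word on terms comes in here: by bond order is meant the Wiberg bond order in the IAO basis, by charge the IAO charge, at B3LYP-D3(BJ)/def2-SVP on the data set's geometries. For the hydrogen between oxygen and nitrogen, O7-H7 has made 83% of its change in bond order at the transition state, and N5-H7 has made 80% of its change in bond order. For the hydrogen between carbon and nitrogen, C6-H6 has made 40% of its change in bond order, and N3-H6 has made 29% of its change in bond order. Over the whole set, the four forming and breaking bonds have made 58% of their change in bond order on average.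

How high is the barrier? On the convention: what follows is electronic energy at B3LYP-D3/TZVP in the gas phase wherever nothing else is named, with each barrier counted from the reactant as the data set optimised it on its own. The RGD1 data set reports no path followed from this saddle point at a DFT level; it assigned the saddle point to this reaction with a trained classifier; the energies, at B3LYP-D3/TZVP, are the set's own, and the bond orders and charges are ours, at B3LYP-D3(BJ)/def2-SVP on the set's geometries. The calculation gives a 56.6 kcal/mol barrier in electronic energy at B3LYP-D3/TZVP in the gas phase (above the reactant as the data set optimised it on its own). Between the two sides it gives a -31.3 kcal/mol reaction energy in electronic energy at B3LYP-D3/TZVP in the gas phase (between the molecules of the two sides, each as the data set optimised it on its own). For the way back it gives a reverse barrier of 87.9 kcal/mol in electronic energy at B3LYP-D3/TZVP in the gas phase (above the product as the data set optimised it on its own).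

What became of the forecast, item by item? On the barrier: the blind forecast of 38.0 kcal/mol for the barrier in electronic energy at B3LYP-D3/TZVP in the gas phase (above the reactant as the data set optimised it on its own) was 18.6 kcal/mol too low. On the position of the transition state: the blind forecast that the transition state would be central holds: the transition state is central. On the new bond to the terminal nitrogen: the blind forecast of 1.20 Å for N5-H7 at the transition state was 0.14 Å too long, which counts as a hit. On the bond from carbon to hydrogen: the forecast of 1.38 Å for C6-H6 was 0.05 Å too long, which counts as a hit.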